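`N[N:6](O)[CH2:1][O:5][CH3:9]`

Four atoms carry everything that changes at the saddle point: C1, O5, C9 and N6, closed into a ring of four reacting atoms. What has to happen inside it can be read from the reactant `N[N:6](O)[CH2:1][O:5][CH3:9]`. The methylene carbon C1 is bonded to N6 on one side and to O5 on the other, and O5 bears the methyl carbon C9. The products are `[O:5]=[CH2:1]` and `N[N:6](O)[CH3:9]`. The methyl group therefore changes its partner: C9-O5 breaks and C9-N6 forms. C1-N6 breaks as well, and C1-O5 rises to a double bond, which sets the methylene unit free with its oxygen.

So much the drawings tell. They are silent on the price. How high is the saddle point above the reactant, and how does that number depend on the level at which it is evaluated? Before any value can be read, one has to know what it is counted from and in what terms. Here barriers are counted from the minimum at the reactant end of the path; unless something else is named they are given in electronic energy, in the gas phase, at B3LYP-D3(BJ)/def2-SVP. The saddle point and the minima on both sides of it were optimised at that level; every other level is a single point on those structures.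

What does the geometry's own level give for the climb? The answer is a barrier of 66.6 kcal/mol in electronic energy above the minimum at the reactant end of the path at B3LYP-D3(BJ)/def2-SVP in the gas phase. And for the balance between the two ends? There the computation yields a reaction energy of -1.7 kcal/mol in electronic energy between the minima at the two ends of the path at B3LYP-D3(BJ)/def2-SVP in the gas phase.

What is left when the dispersion term is taken away? That variant has a barrier of 68.1 kcal/mol in electronic energy above the minimum at the reactant end of the path at B3LYP/def2-SVP//B3LYP-D3(BJ)/def2-SVP in the gas phase. In terms of the correction itself, at B3LYP-D3(BJ)/def2-SVP, in electronic energy, the D3(BJ) dispersion term lowers the barrier, counted from the minimum at the reactant end of the path, by 1.5 kcal/mol. The ends of the path are then separated by a reaction energy of -0.7 kcal/mol in electronic energy between the minima at the two ends of the path at B3LYP/def2-SVP//B3LYP-D3(BJ)/def2-SVP in the gas phase.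

Next comes a different level on the same structures. It returns a barrier of 74.2 kcal/mol in electronic energy above the minimum at the reactant end of the path at M06-2X/def2-TZVP//B3LYP-D3(BJ)/def2-SVP in the gas phase. As for the shift, set against B3LYP-D3(BJ)/def2-SVP, M06-2X/def2-TZVP//B3LYP-D3(BJ)/def2-SVP raises the barrier, counted from the minimum at the reactant end of the path, by 7.6 kcal/mol, both in electronic energy in the gas phase. What of the two ends here? This level finds a reaction energy of 3.6 kcal/mol in electronic energy between the minima at the two ends of the path at M06-2X/def2-TZVP//B3LYP-D3(BJ)/def2-SVP in the gas phase.

One level remains to be asked. For the balance of the two ends it has a reaction energy of 1.6 kcal/mol in electronic energy between the minima at the two ends of the path at ωB97M-V/def2-TZVP//B3LYP-D3(BJ)/def2-SVP in the gas phase. For the climb it has a barrier of 70.8 kcal/mol in electronic energy above the minimum at the reactant end of the path at ωB97M-V/def2-TZVP//B3LYP-D3(BJ)/def2-SVP in the gas phase. Held against the starting value, set against B3LYP-D3(BJ)/def2-SVP, ωB97M-V/def2-TZVP//B3LYP-D3(BJ)/def2-SVP raises the barrier, counted from the minimum at the reactant end of the path, by 4.2 kcal/mol, both in electronic energy in the gas phase.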